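What could the forecaster see, and what could it not? It had the drawn structures, the list of bonds that change, and the setting of the calculation. What it lacked was any number from that calculation. The reaction as drawn is `C(C)c1c([nH]c(C(OCc2ccccc2)=O)c1C)[CH:10]=[O:2].[CH:3](=[CH:5]\[N:8]1CCC[C@H]1C([OH:9])=O)/C>>c1ccc(cc1)COC(=O)c1[nH]c(c(c1C)CC)[C@H:10]([OH:2])[C@H:3](/[CH:5]=[N+:8]1\[C@@H](CCC1)C(=O)[O-:9])C`. What happens here is an addition of a proline enamine to an aldehyde.

What does the drawing alone settle? C10 carries O2 as a formyl group on the pyrrole ring, and O9 carries H9 in the acid group of the proline unit. In the product, C10-C3 and O2-H9 are new bonds and H9-O9 is lost. C5-C3 becomes a single bond, N8-C5 turns into a double bond, and C10-O2 falls to a single bond. The product bears a formal plus charge on N8 and a formal minus charge on O9.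

How high should the barrier be? The forecaster reasoned that the pyrrole nitrogen would feed the carbonyl and make C10 a poorer target than a simple aliphatic aldehyde. It assumed that the reactants would be joined by a contact from O9-H9 to O2. It concluded that little entropy would be lost on reaching the transition state. It thought the barrier should mostly reflect electronic reorganization. It expected charge separation to earn little in the gas phase. It thought the contact between the iminium and the carboxylate should help. From these considerations it guessed one figure for the barrier.

Where should H9 stand? The forecaster reasoned that in the gas phase the alkoxide character growing at O2 would have to be quenched as C10-C3 formed. It thought the strongly basic oxygen would pull H9 toward itself. It expected H9 to be nearly shared between O9 and O2, somewhat closer to O9. The forecaster guessed one length for each of these two bonds.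

Which numbers are being weighed here? The scale is gas-phase free energy (1 atm, 298 K, low modes after Grimme), from the partners' complex. The source of both geometries and energies is the neural network potential OrbMol v2.

How large is the barrier, then? The calculation arrives at a barrier that comes to 16.2 kcal/mol. The blind forecast of 14.0 kcal/mol for the barrier lies 2.2 kcal/mol under the calculated value. And how do the two sides of the equation compare? Next comes a reaction energy of 0.8 kcal/mol from start to end of the path. Only one starting arrangement and conformer of the partners was followed.

How far apart are C10 and C3? Two distances answer that: C10-C3 measuring 1.58 Å at the product end of the path and C10-C3 measuring 1.96 Å in the transition structure. To say more, one has to know how far each bond has changed. Bond orders are Wiberg values, from GFN2-xTB. Around C3 the optimised structure shows a C10-C3 bond order of 0.42 at the saddle point and a C5-C3 bond order of 1.36. The nitrogen and the carbonyl oxygen contribute an N8-C5 bond order of 1.41 and a C10-O2 bond order of 1.38.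

What remains is the proton itself. Its two bonds carry an H9-O9 bond order of 0.57 and an O2-H9 bond order of 0.26. Which distances have to be known? For the breaking bond the reference is H9-O9 measuring 0.98 Å at the reactant end of the path, and the calculated saddle point has H9-O9 measuring 1.08 Å at the saddle point. Concerning that bond, the forecast of 1.15 Å for H9-O9 is 0.07 Å longer than the calculated value. For the forming bond the reference is O2-H9 measuring 0.98 Å at the path's product end, and the counterpart is O2-H9 measuring 1.34 Å in the transition structure. The forecast of 1.28 Å for O2-H9 is 0.06 Å shorter than the calculated value. The potential stands in for ωB97M-V/def2-TZVPD. To match DFT on similar steps, the energy of the saddle point was lowered by three tenths of a kcal/mol. The drawing leaves out a hydrogen bond from a hydrogen on nitrogen of the substrate to O9, present at the end.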